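`CS[C:3](=[S:1])[O:7][CH2:4]/[CH:5]=[CH:2]/c1cccc(C#N)c1`

S1-C2 has to form and O7-C4 has to break in the reaction `CS[C:3](=[S:1])[O:7][CH2:4]/[CH:5]=[CH:2]/c1cccc(C#N)c1>>CS[C:3]([S:1][C@H:2](c1cccc(C#N)c1)[CH:5]=[CH2:4])=[O:7]`.

As drawn, from left to right, this step is a [3,3] rearrangement of an O-allylic thiono compound to the S-allylic thiolo compound, drawn as one step.

The drawn structures fix the atoms involved. On the left, C3 carries the methylthio group, a double bond to S1 and a single bond to O7. O7 is joined to the methylene carbon C4, C4 to C5, and C5 by a double bond to C2, which bears the aromatic ring with its cyano group. On the right, S1 is bound to C2 and C3 is doubly bound to O7, while C4 has become the end of a vinyl group on C5. Two further changes come with this. S1-C3 drops to a single bond and C3-O7 rises to a double bond. In the three-carbon chain, C5-C2 drops to a single bond and C4-C5 rises to a double bond.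

Several matters remain open. How far apart are the reacting atoms at the saddle point? Which of the two bonds has travelled further there, and does one of them change sooner along the path? Does charge collect on O7, the atom leaving C4, or on S1, the atom arriving at C2? And how high is the step?

The atoms S1, C3, O7, C4, C5 and C2 make up a ring of six atoms at the transition state, arranged as a boat. The optimised structure has lengths of 2.69 Å for S1-C2 and 2.04 Å for O7-C4 at the transition state. For comparison, the reactant has an O7-C4 distance of 1.45 Å at the reactant end of the path, and the product has an S1-C2 distance of 1.87 Å at the product end of the path.

To follow the bonds themselves, note that by bond order is meant the Wiberg bond order in the IAO basis, by charge the IAO charge, at B3LYP-D3(BJ)/def2-SVP. The saddle point has a bond order of 0.31 for O7-C4 at the transition state and a bond order of 0.26 for S1-C2. In terms of progress, O7-C4 stands at 65% of its change in bond order, and S1-C2 stands at 27% of its change in bond order. At the transition state, O7-C4 is further along than S1-C2. As for the sequence, along the path O7-C4 changes before S1-C2.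

Around C3, the same structure has a bond order of 1.34 for S1-C3 at the transition state and a bond order of 1.49 for C3-O7. In the three-carbon chain, it has a bond order of 1.45 for C5-C2 and a bond order of 1.45 for C4-C5.

Turning to the two heteroatoms, the calculation places -0.30 e on O7 at the reactant end of the path and -0.40 e on O7 at the transition state. S1 carries -0.20 e on S1 at the reactant end of the path and -0.20 e on S1 at the transition state.

Where does this structure lie between the two ends? The saddle point is central, and on average the two forming and breaking bonds stand at 46% of their change in bond order at the transition state. The step has a synchronicity of 0.59 at the transition state. The path has a single stage.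

That leaves the energies. The setting, unless another is named: free energy (low modes after Grimme, 1 M), ωB97M-V/def2-TZVP//B3LYP-D3(BJ)/def2-SVP, the gas phase, with a barrier measured from the reactant at its lowest located minimum. The calculation gives a barrier that comes to 29.7 kcal/mol in free energy (low modes after Grimme, 1 M) above the reactant at its lowest located minimum at ωB97M-V/def2-TZVP//B3LYP-D3(BJ)/def2-SVP in the gas phase. The step ends with a reaction energy of -11.6 kcal/mol in free energy (low modes after Grimme, 1 M) between the reactant and the product, each at its lowest located minimum at ωB97M-V/def2-TZVP//B3LYP-D3(BJ)/def2-SVP in the gas phase.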